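Start with what the drawing shows you at the reacting atoms: `CC(=O)O/[CH:2]=[CH:7]/[CH:8]=[CH2:1].C1CC1[CH:6]=[S:5]>>CC(=O)O[C@H:2]1[CH:7]=[CH:8][CH2:1][S:5][C@H:6]1C1CC1`. The step drawn here, read from left to right, is a hetero-Diels-Alder reaction of a diene with a thiocarbonyl compound. What do you see on the diene? An acetoxy group is joined through its oxygen to C2, one terminus of the diene, while the other terminus, C1, is a bare methylene end. The double bonds of the diene are C2-C7 and C8-C1, linked by the single bond C7-C8. And on the other partner? C6 bears one hydrogen and a cyclopropyl group, and it is doubly bonded to S5. Which atoms join up? C2-C6 forms, and C1-S5 forms. Inside the diene, C2-C7 drops to a single bond, C8-C1 drops to a single bond, and C7-C8 rises to a double bond. C6-S5 drops to a single bond. What is new in the product? You have a ring of six atoms with sulfur in it, and C2 and C6 are now neighbouring stereocentres, drawn with a defined configuration: C2 bears the acetoxy group, and C6 bears the cyclopropyl group. The geometries come from B3LYP-D3(BJ)/def2-SVP; the barriers, electronic energies in the gas phase, count from the separated molecules. The barrier of this step: 15.9 kcal/mol at B3LYP/def2-SVP; 4.4 kcal/mol at B3LYP-D3(BJ)/def2-SVP; the move, -11.5 kcal/mol. The median move among 148 steps of its class computed alike is -12.4 kcal/mol; between -14.7 kcal/mol and -9.6 kcal/mol fall eight of ten moves: this step lies inside that span. On a next step computed alike the B3LYP/def2-SVP barrier and the class's median together estimate the barrier that B3LYP-D3(BJ)/def2-SVP would give, allowance 2.8 kcal/mol: it held in eight of ten or more of these steps. Taken as it is, this step's barrier at B3LYP/def2-SVP misses the one at B3LYP-D3(BJ)/def2-SVP by 11.5 kcal/mol; once the median is added the distance is 0.9 kcal/mol (the sum: 3.5 kcal/mol): within the allowance. This step does not belong to the 148 steps counted.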